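`CC(C)O[C:7](=[O:2])[CH:10]=[C:8]=[O:5].C1COC([CH:4]=[O:9])O1`

The ketene carries an isopropyl ester group: C7 bears an isopropoxy group and the carbonyl oxygen O2, and it is joined through C10 to the ketene carbon C8, which holds O5. The aldehyde carbon C4 bears O9 and a dioxolane ring. As drawn, the step reads `CC(C)O[C:7](=[O:2])[CH:10]=[C:8]=[O:5].C1COC([CH:4]=[O:9])O1>>CC(C)O[C:7]1=[CH:10][C:8](=[O:5])[O:9][C@@H:4](C2OCCO2)[O:2]1`. The step drawn here, read from left to right, is a [4+2] cycloaddition of an alpha-oxoketene with a carbonyl compound to a 1,3-dioxin-4-one. Two bonds form, O2-C4 and C8-O9. The product is drawn with a six-membered ring. In the drawing, O2-C7 drops to a single bond, C7-C10 rises to a double bond, C10-C8 drops to a single bond and C4-O9 drops to a single bond.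

From these structures the forecaster reasoned that C8 was the most electrophilic site and that O9 was the natural nucleophile. It expected C8-O9 to change before O2-C4. The forecaster reasoned that the effects of the isopropoxy and dioxolane groups would roughly balance, and it judged the barrier from that balance. It reasoned that the first bond would carry most of the reorganization, so the transition state should sit near the middle of the path. It expected one continuous stage, since the second bond should form with no further barrier.

The level is B3LYP-D3(BJ)/def2-SVP in the gas phase and the energies are given in electronic energy, unless something else is named; a barrier is counted from the complex of the two partners. Charges are IAO charges and bond orders are Wiberg bond orders in the IAO basis. Take the distances O2-C4 and C8-O9 along the path: at 26% of the stretch of the path in which the bonds change the electronic energy at B3LYP-D3(BJ)/def2-SVP in the gas phase is 3.4 kcal/mol above the complex of the two partners, with O2-C4 at 2.17 Å (bond order 0.15), C8-O9 at 2.20 Å (0.14). Where does the transition state lie? The transition state lies at 48% of the stretch of the path in which the bonds change. At that saddle point the calculation finds a barrier in electronic energy above the complex of the two partners at B3LYP-D3(BJ)/def2-SVP in the gas phase that comes to 4.6 kcal/mol. Next to it stands a barrier in electronic energy above the complex of the two partners at ωB97M-V/def2-TZVP//B3LYP-D3(BJ)/def2-SVP in the gas phase that comes to 7.8 kcal/mol. On the height, the blind forecast of 14.0 kcal/mol for the barrier in electronic energy above the complex of the two partners at B3LYP-D3(BJ)/def2-SVP in the gas phase was 9.4 kcal/mol too high. The blind forecast that the transition state would be central does not hold: judged by how far the bond changes have come, the transition state is early.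

Do C8-O9 and O2-C4 change together or one after the other? At the transition state, C8-O9 and O2-C4 are about equally far along. Followed along the stretch, C8-O9 reaches half of its change at 63% of the stretch of the path in which the bonds change, and O2-C4 reaches half of its change at 66% of that stretch. As to the sequence, the blind forecast that C8-O9 would change before O2-C4 along the path stays open: the calculation does not settle it. Then the shape of the profile. The forecast that the path would run in one stage holds: the path has a single stage.

Returning to O2-C4 and C8-O9 on the far side of the saddle point, at 75% of the stretch of the path in which the bonds change the electronic energy at B3LYP-D3(BJ)/def2-SVP in the gas phase is 1.4 kcal/mol below the complex of the two partners, with O2-C4 at 1.73 Å (bond order 0.60), C8-O9 at 1.63 Å (0.64). At 75% of that stretch the path is not yet at its end: the energy there lies 15.2 kcal/mol above the minimum at the product end of the path. For the step as a whole, the calculation gives a -16.6 kcal/mol reaction energy in electronic energy between the minima at the two ends of the path at B3LYP-D3(BJ)/def2-SVP in the gas phase.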